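`CCC[C:6]1=[CH:9][CH2:1]N(C(C)=O)[CH2:7]1`

Notes to self on this ring. The nitrogen carries an acetyl group and has C1 and C7 as its two ring neighbours. C1 holds H1 and is joined to C9. C7 holds H7 and is joined to C6. C6 carries the propyl group, and C6 and C9 share the ring double bond. The ring has five atoms.

As drawn, the whole step is `CCC[C:6]1=[CH:9][CH2:1]N(C(C)=O)[CH2:7]1>>CCC[c:6]1[cH:9][cH:1]n(C(C)=O)[cH:7]1.[H][H]`. As drawn, from left to right, this step is a loss of dihydrogen from a five-membered ring (a 1,4-elimination across the ring). H1-H7 forms, H1-C1 breaks and C7-H7 breaks. With localised bonds drawn in the new ring, C1-C9 rises to a double bond, C6-C7 rises to a double bond and C9-C6 drops to a single bond.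

The forecaster pictured one cyclic shift of electrons around the ring and expected a single transition state with no intermediate. The forecaster reasoned that two strong carbon-hydrogen bonds would have to stretch before H1-H7 gained much, and it expected the barrier to come mainly from that stretching. The forecaster judged the propyl group on C6 a weak perturbation and expected H1-C1 and C7-H7 to break together. The forecaster thought the pull toward the product and the cost of bond stretching would place the transition state midway along the path.

Now to the path itself. Throughout, unless something else is named, barriers are counted from the minimum at the reactant end of the path and given in electronic energy, in the gas phase, at B3LYP-D3(BJ)/def2-SVP. For the bonds, by bond order is meant the Wiberg bond order in the IAO basis, by charge the IAO charge.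

The atoms to watch are H1 and H7, along with C1 and C7. Take H1-H7 with H1-C1 and C7-H7 on the climb: at 27% of the stretch of the path in which the bonds change, the electronic energy at B3LYP-D3(BJ)/def2-SVP in the gas phase is 55.1 kcal/mol above the minimum at the reactant end of the path, with H1-H7 at 1.25 Å (bond order 0.25), H1-C1 at 1.43 Å (0.63), C7-H7 at 1.41 Å (0.63).

Where does the transition state lie? The transition state lies at 36% of the stretch of the path in which the bonds change. The blind forecast that the transition state would be central holds: early or late is judged here by the bond orders: on average the three forming and breaking bonds have come 47% of their way at the transition state (early under 40%, late over 60%), which makes it central; the place on the way, in per cent of the stretch, is a second measure.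

Do H1-C1 and C7-H7 go one after the other? The blind forecast that the two bonds would change together along the path holds: along the path H1-C1 and C7-H7 change together. H1-C1 and C7-H7 are about equally far along at the transition state. Now H1-H7 against each breaking bond: along the path H1-C1 and H1-H7 change together, and along the path C7-H7 and H1-H7 change together. As for the overall shape, the blind forecast that the path would run in one stage holds: the path runs in one stage.

How high is the top? The calculation gives a barrier of 61.1 kcal/mol in electronic energy above the minimum at the reactant end of the path at ωB97M-V/def2-TZVP//B3LYP-D3(BJ)/def2-SVP in the gas phase. On the path itself the climb comes out as a barrier of 58.3 kcal/mol in electronic energy above the minimum at the reactant end of the path at B3LYP-D3(BJ)/def2-SVP in the gas phase. The blind forecast of 48.0 kcal/mol for the barrier in electronic energy above the minimum at the reactant end of the path at B3LYP-D3(BJ)/def2-SVP in the gas phase proved 10.3 kcal/mol too low.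

Then look at H1-H7 once more: at 75% of the stretch of the path in which the bonds change, the electronic energy at B3LYP-D3(BJ)/def2-SVP in the gas phase is 40.4 kcal/mol above the minimum at the reactant end of the path, with H1-H7 at 0.78 Å (bond order 0.86), H1-C1 at 1.92 Å (0.10), C7-H7 at 1.90 Å (0.10). At 75% of that stretch the path is not yet at its end: the energy there lies 24.5 kcal/mol above the minimum at the product end of the path. The step comes with a reaction energy of 15.9 kcal/mol in electronic energy between the minima at the two ends of the path at B3LYP-D3(BJ)/def2-SVP in the gas phase.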